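We start with the frontier orbitals, and for that the two molecules need their names: partner A is `CS(=O)(=O)[N:9]=[N+:4]=[N-:1]`, which bears N1, N4 and N9, and partner B is `[CH2:8]=[C:3](C=O)CC`, which bears C3 and C8. Partner A brings the HOMO of partner A at -8.2 eV at B3LYP-D3(BJ)/def2-SVP and the LUMO of partner A at -2.1 eV at B3LYP-D3(BJ)/def2-SVP. Partner B brings the HOMO of partner B at -7.1 eV at B3LYP-D3(BJ)/def2-SVP and the LUMO of partner B at -1.9 eV at B3LYP-D3(BJ)/def2-SVP. Which occupied orbital faces which empty one across the narrower gap? The gap from the HOMO of partner A to the LUMO of partner B at B3LYP-D3(BJ)/def2-SVP, 6.4 eV, is larger than the gap from the HOMO of partner B to the LUMO of partner A at B3LYP-D3(BJ)/def2-SVP, 5.0 eV.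

Now we put the step itself on the board: `CS(=O)(=O)[N:9]=[N+:4]=[N-:1].CC[C:3](C=O)=[CH2:8]>>CC[C@@:3]1(C=O)[N:9](S(C)(=O)=O)[N:4]=[N:1][CH2:8]1`. As drawn, from left to right, this step is a 1,3-dipolar cycloaddition of an azide to an alkene. Reading the drawing, N9 of partner A reaches C3 of partner B and N1 reaches C8, so two bonds form, N9-C3 and N1-C8, and the product carries a ring of five atoms. C3-C8 drops to a single bond, and N9-N4 drops to a single bond. C3 bears an ethyl group and the carbonyl group, C8 is a methylene end, and N9 bears the methylsulfonyl group. How long are the two new bonds at the saddle point, how far has each come, and where does that point lie between the ends of the path?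

Bond orders are Wiberg bond orders in the IAO basis and charges are IAO charges, at B3LYP-D3(BJ)/def2-SVP. The optimised structure has 2.21 Å for N9-C3 and 2.03 Å for N1-C8 at the transition state. N9-C3 has made 28% of its change in bond order, and N1-C8 has made 43% of its change in bond order. In the two old bonds we read C3-C8 with a bond order of 1.45 and N9-N4 with a bond order of 1.39. The calculation assigns this structure a synchronicity of 0.78 at the transition state. The path runs in one stage, and the saddle point is early. Which partner gives electrons on the way there? Partner B has given up 0.10 e of charge at the transition state, and partner A has taken up 0.10 e of charge at the transition state.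

How high is the climb? Energies are given in electronic energy at ωB97M-V/def2-TZVP//B3LYP-D3(BJ)/def2-SVP in the gas phase and a barrier is counted from the complex of the two partners, unless something else is named. The step faces a 22.5 kcal/mol barrier in electronic energy above the complex of the two partners at ωB97M-V/def2-TZVP//B3LYP-D3(BJ)/def2-SVP in the gas phase. What does it cost to bend each partner into shape? The 27.2 kcal/mol of electronic energy to distort partner A, the 9.9 kcal/mol of electronic energy to distort partner B and the electronic interaction energy of -25.8 kcal/mol between them add up to the barrier of 11.3 kcal/mol in electronic energy above the separated molecules at B3LYP-D3(BJ)/def2-SVP in the gas phase. And where does the step end? The path closes with a reaction energy of -22.0 kcal/mol in electronic energy between the minima at the two ends of the path at ωB97M-V/def2-TZVP//B3LYP-D3(BJ)/def2-SVP in the gas phase.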